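`C[C@:4]1(c2ccc(C#N)cc2)[CH:9]=[CH:8][CH2:2][S:7]1(=O)=O`

Reading the drawing: C4 carries a methyl group and a para-cyanophenyl group, and it is bonded to S7 and to C9. C2 is a plain methylene, bonded to S7 and to C8. S7 carries two oxygens, and C9 and C8 share the ring's double bond. The step as drawn: `C[C@:4]1(c2ccc(C#N)cc2)[CH:9]=[CH:8][CH2:2][S:7]1(=O)=O>>C/[C:4](c1ccc(C#N)cc1)=[CH:9]/[CH:8]=[CH2:2].O=[S:7]=O`. The step drawn here, read from left to right, is a cheletropic loss of sulfur dioxide from a 3-sulfolene to a diene. So C4-S7 and C2-S7 break, and S7 leaves with its two oxygens. C4-C9 rises to a double bond, C8-C2 rises to a double bond, and C9-C8 drops to a single bond.

From these structures one would expect the two ends of the ring to behave differently. The forecaster reasoned that C4-S7 should be the weaker bond, because the methyl and aryl groups on C4 would stabilise partial radical or cationic character there. The cyano group might temper that somewhat, but the forecaster still expected C4-S7 to change before C2-S7. The forecaster pictured a path in two stages through one transition state. Sulfur would swing away from C4 in the first stage, and C2-S7 would release in the second. The forecaster argued that the substitution at C4 would reduce the cost of stretching that bond. The forecaster judged that the transition state would be central, with both carbon-sulfur bonds stretched.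

Now the path, from the reactant end. Unless something else is named, an energy here is an electronic energy at B3LYP-D3(BJ)/def2-SVP in the gas phase, and a barrier is counted from the minimum at the reactant end of the path. The bond orders are of Wiberg's kind, in the IAO basis. Look at S7 and its bonds to C4 and C2. At 1% of the stretch of the path in which the bonds change the electronic energy at B3LYP-D3(BJ)/def2-SVP in the gas phase is 3.8 kcal/mol above the minimum at the reactant end of the path, with C4-S7 at 2.00 Å (bond order 0.61), C2-S7 at 1.85 Å (0.73).

Where does the transition state lie? The transition state comes at 51% of the stretch of the path in which the bonds change. The blind forecast that the transition state would be central holds: judged by how far the bond changes have come, the transition state is central.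

How high is the top of the climb? The calculation gives a barrier in electronic energy above the minimum at the reactant end of the path at B3LYP-D3(BJ)/def2-SVP in the gas phase that comes to 17.9 kcal/mol. Beside that stands a barrier in electronic energy above the minimum at the reactant end of the path at ωB97M-V/def2-TZVP//B3LYP-D3(BJ)/def2-SVP in the gas phase that comes to 32.0 kcal/mol. On the height of the climb, the blind forecast of 28.0 kcal/mol for the barrier in electronic energy above the minimum at the reactant end of the path at B3LYP-D3(BJ)/def2-SVP in the gas phase lies 10.1 kcal/mol over the calculated value.

Next, the bonds C4-S7 and C2-S7 on their own. C4-S7 reaches half of its change at 41% of the stretch of the path in which the bonds change, and C2-S7 reaches half of its change at 51% of that stretch. As for the sequence, the blind forecast that C4-S7 would change before C2-S7 along the path has the numbers leaning in its favour: they put C4-S7 ahead, though not by enough on every measure for a firm call. The forecast that the path would run in two stages does not hold: along the path the bonds change in one stage.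

Then a look at C4-S7 and C2-S7 again, towards the close of the stretch. At 98% of the stretch of the path in which the bonds change the electronic energy at B3LYP-D3(BJ)/def2-SVP in the gas phase is 8.0 kcal/mol above the minimum at the reactant end of the path, with C4-S7 at 2.82 Å (bond order 0.05), C2-S7 at 2.83 Å (0.06). At 98% of that stretch the path is not yet at its end: the energy there lies 9.3 kcal/mol above the minimum at the product end of the path. The step comes out with a reaction energy of -1.3 kcal/mol in electronic energy between the minima at the two ends of the path at B3LYP-D3(BJ)/def2-SVP in the gas phase. B3LYP-D3(BJ)/def2-SVP puts this step's reaction energy too low: on the same geometries ωB97M-V/def2-TZVP gives +10.2 kcal/mol. In electronic energy the step is therefore uphill, not downhill.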